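In `C[C:5](=O)[O:2]/[CH:7]=[CH:1]\[CH:6]=[N:9]\c1ccc(C#N)cc1>>C[C:5](=O)[N:9](c1ccc(C#N)cc1)/[CH:6]=[CH:1]\[CH:7]=[O:2]` one bond has to be made, N9-C5, and one has to be broken, O2-C5. As drawn, from left to right, this step is a 1,5-shift of an acyl group from oxygen to nitrogen.

The left-hand molecule holds an enol acetate and an imine in a single open chain of five atoms: O2, C7, C1, C6, N9. Double bonds stand between C7 and C1 and between C6 and N9, with C1-C6 drawn as the single bond that links them. O2 and C6 are drawn cis across the C7-C1 double bond. The acetyl carbon C5, which carries a methyl group and a carbonyl oxygen, sits on O2 at one end of the chain. At the other end, N9 bears a benzene ring with a cyano group para to the nitrogen.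

The right-hand molecule is an amide: C5 is now bonded to N9, and its carbonyl oxygen has become the amide oxygen. N9 has two bonded neighbours on the left and three on the right, while O2 has two on the left and one on the right. C7-O2 rises to a double bond, which makes C7 an aldehyde carbon. N9-C6 drops to a single bond. C6-C1 rises to a double bond. C1-C7 drops to a single bond. N9 and C7 are drawn cis across the new C6-C1 double bond.

The level is B3LYP-D3(BJ)/def2-SVP in the gas phase, for geometries and harmonic frequencies too; the class is one in which one molecule becomes another; each reaction energy is the difference between the reactant and the product, each at its lowest located minimum: what the product side has, less what the reactant side has. In electronic energy the reaction energy is -2.4 kcal/mol, with zero-point energy -2.2 kcal/mol: this step's correction comes to +0.2 kcal/mol. The correction is a change in zero-point energy, the energy that every vibration keeps even at absolute zero: as many molecules leave as entered, and what changes is how stiff the vibrations are. Over 14,077 computed steps of every class in which one molecule becomes another (up to 26 non-hydrogen atoms), 0.0 kcal/mol is the median correction, and from -0.9 kcal/mol to +1.8 kcal/mol lie four in five; a step of an unknown class can go by its electronic reaction energy alone, give or take 1.8 kcal/mol. In this one class 156 steps are counted: median correction +0.8 kcal/mol, four fifths of them between +0.3 kcal/mol and +1.3 kcal/mol; this step lies under that range. With the class known, add 0.8 kcal/mol to a further step's electronic reaction energy to get the one with zero-point energy, with a margin of 0.5 kcal/mol, as far as that range reaches from the median; both margins are on the correction between the two kinds of energy, neither on the level's own error. On this step the coarser rule adds nothing: -2.4 kcal/mol against -2.2 kcal/mol computed, 0.2 kcal/mol apart, inside the coarser rule's margin of 1.8 kcal/mol. The class's rule, worked likewise: -2.4 kcal/mol plus 0.8 kcal/mol gives -1.6 kcal/mol, 0.6 kcal/mol from the computed -2.2 kcal/mol, outside the class's margin of 0.5 kcal/mol; the nearer estimate is the coarser one.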